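Notes to self, start with the drawing: `CC[N+:6](=[CH2:1])[O-:9].COC(=O)C[C:8]#[C:4]C>>CC[N:6]1[CH2:1][C:4](C)=[C:8](CC(=O)OC)[O:9]1`. N6 carries the ethyl group and a formal positive charge, O9 sits on N6 with a formal negative charge, and C1 is a bare methylene end double-bonded to N6. On the other molecule, C4 bears a methyl group, while C8 bears a methylene, and that methylene carries the ester group. The step drawn here, read from left to right, is a 1,3-dipolar cycloaddition of a nitrone to an alkyne. Two bonds form, C1-C4 and O9-C8. C1-N6 drops to a single bond, and the product is a five-membered ring of N6, C1, C4, C8 and O9 with a double bond between C4 and C8.

What should the climb cost? The forecaster reasoned that the methylene would insulate the ester group from the triple bond. It reasoned that the alkyne would therefore lack any strong polarisation to lower the frontier-orbital gap. The barrier should reflect the cost of bending the two linear alkyne carbons toward planarity. The forecaster judged that a dialkyl alkyne would be a slower partner than an alkene or an activated alkyne. As for the whole step, the forecaster reasoned that pi bonds would be traded for two new single bonds. It reasoned that an alkyne addition would release more energy than the matching alkene one.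

Now to the calculation. The level is ωB97M-V/def2-TZVP//B3LYP-D3(BJ)/def2-SVP in the gas phase, the energies are given in electronic energy and a barrier is counted from the separated molecules, unless something else is named. The calculation finds a barrier of 11.4 kcal/mol at ωB97M-V/def2-TZVP//B3LYP-D3(BJ)/def2-SVP in the gas phase, in electronic energy, above the separated molecules. The blind forecast of 20.0 kcal/mol for the barrier in electronic energy above the separated molecules at ωB97M-V/def2-TZVP//B3LYP-D3(BJ)/def2-SVP in the gas phase turned out 8.6 kcal/mol too high.

Next, the starting point of the count. The two partners also form a complex, and from that minimum the computed climb is a barrier of 20.4 kcal/mol at ωB97M-V/def2-TZVP//B3LYP-D3(BJ)/def2-SVP in the gas phase, in electronic energy, above the complex of the two partners. Counted from the complex of the two partners the barrier in electronic energy at B3LYP-D3(BJ)/def2-SVP in the gas phase is 11.7 kcal/mol higher than counted from the separated molecules. The depth of the complex is no sharp number here: in a double-zeta basis close partners borrow each other's basis functions, and that lowers both the complex and the transition state by a few kcal/mol against the separated molecules.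

Now the level of theory, on unchanged geometries. With the saddle point and the minima on both sides kept as optimised at B3LYP-D3(BJ)/def2-SVP, the barrier in electronic energy above the separated molecules in the gas phase comes to 5.7 kcal/mol at B3LYP-D3(BJ)/def2-SVP, 11.0 kcal/mol at M06-2X/6-311+G(d,p), 13.1 kcal/mol at M06-2X/def2-TZVP and 11.4 kcal/mol at ωB97M-V/def2-TZVP. Two shifts are worth writing down. Set against B3LYP-D3(BJ)/def2-SVP, M06-2X/6-311+G(d,p)//B3LYP-D3(BJ)/def2-SVP raises the barrier, counted from the separated molecules, by 5.3 kcal/mol; both barriers are in electronic energy in the gas phase. Set against B3LYP-D3(BJ)/def2-SVP, M06-2X/def2-TZVP//B3LYP-D3(BJ)/def2-SVP raises the barrier, counted from the separated molecules, by 7.4 kcal/mol; both barriers are in electronic energy in the gas phase.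

Last comes the medium, with two continuum models for each solvent. Going from the gas phase to a conductor-like polarizable continuum model of acetonitrile at B3LYP-D3(BJ)/def2-SVP, in electronic energy, raises the barrier, counted from the separated molecules, by 5.1 kcal/mol, and going from the gas phase to the SMD (solvation model based on density) continuum model of acetonitrile at B3LYP-D3(BJ)/def2-SVP, in electronic energy, raises the barrier, counted from the separated molecules, by 4.9 kcal/mol. The other solvent goes the same way through both models: going from the gas phase to a conductor-like polarizable continuum model of toluene at B3LYP-D3(BJ)/def2-SVP, in electronic energy, raises the barrier, counted from the separated molecules, by 2.8 kcal/mol, and going from the gas phase to the SMD (solvation model based on density) continuum model of toluene at B3LYP-D3(BJ)/def2-SVP, in electronic energy, raises the barrier, counted from the separated molecules, by 3.2 kcal/mol.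

Now where the step leads. The path spans a -42.8 kcal/mol reaction energy at ωB97M-V/def2-TZVP//B3LYP-D3(BJ)/def2-SVP in the gas phase, in electronic energy, between the minima at the two ends of the path. The geometry's level gives a -39.1 kcal/mol reaction energy at B3LYP-D3(BJ)/def2-SVP in the gas phase, in electronic energy, between the minima at the two ends of the path. The separated molecules give a -51.8 kcal/mol reaction energy at ωB97M-V/def2-TZVP//B3LYP-D3(BJ)/def2-SVP in the gas phase, in electronic energy, between the separate, relaxed molecules of the two sides. The blind forecast of -42.0 kcal/mol for the reaction energy in electronic energy between the separate, relaxed molecules of the two sides at ωB97M-V/def2-TZVP//B3LYP-D3(BJ)/def2-SVP in the gas phase turned out 9.8 kcal/mol too high.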